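Which bonds are made and broken between the labelled atoms when `N#CC[C:6]1=[CH:5][CH2:4][C:2](=O)[O:7][C@H:9]1c1ccccc1>>N#CC/[C:6]([CH:5]=[CH2:4])=[CH:9]\c1ccccc1.O=[C:2]=[O:7]` runs from left to right, and what does each atom carry on either side?

Two bonds have to break, C4-C2 and C9-O7, and the drawing joins no two atoms that were apart in the reactant. As drawn, from left to right, this step is a retro-hetero-Diels-Alder loss of carbon dioxide from a 3,6-dihydro-2-pyranone to a diene.

Start with the reactant, `N#CC[C:6]1=[CH:5][CH2:4][C:2](=O)[O:7][C@H:9]1c1ccccc1`. Its six-membered ring runs through C6, C5, C4, C2, O7 and C9 and closes back to C6. C6 and C5 share the ring's double bond; C6 carries the cyanomethyl group and C5 carries one hydrogen. C4 is a methylene group between C5 and the carbonyl carbon C2. C2 holds a carbonyl oxygen beside the ring oxygen O7. C9 joins O7 to C6, carries a phenyl group and one hydrogen, and is the stereocentre of the reactant as drawn.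

Cutting C4-C2 and C9-O7 frees C2 with both its oxygens as carbon dioxide, `O=[C:2]=[O:7]`, and in that molecule O7-C2 rises to a double bond. In the other product, `[CH2:4]=[CH:5]/[C:6](=[CH:9]/c1ccccc1)CC#N`, C4-C5 rises to a double bond and C6-C9 rises to a double bond, while C5-C6 drops to a single bond. C4 is now a methylene end. C9 is a doubly bonded carbon with no stereocentre there, and as drawn its phenyl group stands cis to the cyanomethyl group on C6.

Barriers are heights above the reactant at its lowest located minimum; the level is B3LYP-D3(BJ)/def2-SVP throughout, and the kind of energy is electronic; every structure stays as optimised in the gas phase; a solvent model changes the energy alone. For this step the calculation gives a barrier of 31.4 kcal/mol in a conductor-like polarizable continuum model of acetonitrile and of 31.9 kcal/mol in the SMD (solvation model based on density) continuum model of acetonitrile; the shift with the change of model is +0.5 kcal/mol. Across the 493 steps counted in this class, eight of ten shifts lie from +0.3 kcal/mol to +1.1 kcal/mol, around a median of +0.7 kcal/mol; this step is one of the counted; it lies within that span. If a further step of this class is in question, add 0.7 kcal/mol to its barrier in the conductor-like model of acetonitrile to estimate the one in the SMD model of acetonitrile; the margin on that is 0.4 kcal/mol (so far does the span reach from its median); what the margin covers is the shift's spread among the counted steps, not a model's error; at 0.4 kcal/mol the margin is over half of the median's 0.7 kcal/mol: the rule says which way the barrier shifts rather than how far. This step's barrier by the rule is 31.4 kcal/mol plus 0.7 kcal/mol, which is 32.1 kcal/mol; the calculation in the SMD model of acetonitrile gives 31.9 kcal/mol; the gap, 0.2 kcal/mol, lies inside the margin; had nothing been added, 0.5 kcal/mol would lie between the two. On the same geometries the more reliable ωB97M-V/def2-TZVP puts this step's gas-phase barrier 7.3 kcal/mol higher than B3LYP-D3(BJ)/def2-SVP does.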